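What barrier and what reaction energy does the step `CS(=O)(=O)/[CH:9]=[CH:4]/[CH:8]=[CH2:1].COC(=O)C[CH:7]=[O:5]>>COC(=O)C[C@H:7]1[CH2:1][CH:8]=[CH:4][C@H:9](S(C)(=O)=O)[O:5]1` have at each of three levels of theory, and how far do the barriers differ from the one at the level of the geometry?

Two bonds have to be made: C1-C7 forms between the methylene end of the four-carbon chain and the carbonyl carbon, and C9-O5 closes between the carbon that carries the methylsulfonyl group and the carbonyl oxygen. As drawn, no bond is lost outright. C7-O5 drops to a single bond, as do C1-C8 and C4-C9, while C8-C4 rises to a double bond. The product holds a ring of six atoms, O5, C7, C1, C8, C4 and C9, with the methylsulfonyl group on C9 and the side chain with the ester group on C7.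

As drawn, from left to right, this step is a hetero-Diels-Alder reaction of a diene with a heterodienophile.

The saddle point and the minima on both sides were optimised at B3LYP-D3(BJ)/def2-SVP, and every other level here is a single point on those geometries. At the saddle point the reacting atoms form a ring of six atoms, and the shape is exo.

How high is the barrier at the level of the geometry? What do the other two levels give for this same saddle point, and what reaction energy goes with each?

What follows is electronic energy at B3LYP-D3(BJ)/def2-SVP in the gas phase, with each barrier counted from the separated molecules, wherever nothing else is named.

For this saddle point the calculation finds a 13.5 kcal/mol barrier at B3LYP-D3(BJ)/def2-SVP in the gas phase, in electronic energy, above the separated molecules. The reaction itself comes with a -37.4 kcal/mol reaction energy at B3LYP-D3(BJ)/def2-SVP in the gas phase, in electronic energy, between the separate, relaxed molecules of the two sides.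

A single point on the same structures assigns the step a 12.6 kcal/mol barrier at PBE0-D3(BJ)/def2-SVP//B3LYP-D3(BJ)/def2-SVP in the gas phase, in electronic energy, above the separated molecules. The reaction comes with a -44.8 kcal/mol reaction energy at PBE0-D3(BJ)/def2-SVP//B3LYP-D3(BJ)/def2-SVP in the gas phase, in electronic energy, between the separate, relaxed molecules of the two sides. With B3LYP-D3(BJ)/def2-SVP as the reference, PBE0-D3(BJ)/def2-SVP//B3LYP-D3(BJ)/def2-SVP moves the barrier, counted from the separated molecules, by no more than 0.9 kcal/mol, in electronic energy in the gas phase: the two values count as about the same.

The remaining single point assigns the step an 18.7 kcal/mol barrier at ωB97X-D/def2-SVP//B3LYP-D3(BJ)/def2-SVP in the gas phase, in electronic energy, above the separated molecules. For the reaction it gives a -41.3 kcal/mol reaction energy at ωB97X-D/def2-SVP//B3LYP-D3(BJ)/def2-SVP in the gas phase, in electronic energy, between the separate, relaxed molecules of the two sides. With B3LYP-D3(BJ)/def2-SVP as the reference, ωB97X-D/def2-SVP//B3LYP-D3(BJ)/def2-SVP gives a barrier, counted from the separated molecules, that is 5.2 kcal/mol higher, in electronic energy in the gas phase. Outside that comparison, for steps much like this one the more reliable ωB97M-V/def2-TZVP puts the reaction energy about 8 kcal/mol higher than ωB97X-D/def2-SVP does, which would make it about -33 kcal/mol for this step. ωB97M-V/def2-TZVP also gives this step a barrier of 23.9 kcal/mol.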